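The drawing to start from is `CO[C@H:7]1[C:2](=O)[CH:6]=[C:3]1c1cccc(C#N)c1>>CO/[CH:7]=[C:3](/c1cccc(C#N)c1)[CH:6]=[C:2]=O`. On the left stands a four-membered ring that holds a ketone and one carbon-carbon double bond. C7 carries a methoxy group and one hydrogen, and it is the stereocentre of the molecule. C2 is the ketone carbon and is bonded to C7. C3 carries the aryl ring, a benzene ring with a cyano group in the meta position, and it is bonded to C7 on the other side. C6 carries one hydrogen and links C2 to C3, with the ring double bond running from C6 to C3. The carbon with the methoxy group therefore has the carbonyl carbon as one ring neighbour and the aryl-bearing carbon as the other.

Now go through the right-hand side atom by atom. The ring is gone, and an open chain stands in its place. C2-C7 breaks, and that single break opens the ring. C2-C6 rises to a double bond, which leaves C2 with two double bonds, one to oxygen and one to C6, so the carbonyl has become a ketene. C3-C7 rises to a double bond, so the methoxy group now stands on an alkene carbon and C7 is a stereocentre no longer. C6-C3 drops to a single bond, and the two new double bonds are joined through it. The aryl ring, the cyano group and the methoxy group come through unchanged, and neither drawing has a formal charge. One molecule goes in and one comes out, with the same atoms. How high is the pass between these two structures?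

Energies are electronic, at B3LYP-D3(BJ)/def2-SVP; the barrier is counted from the minimum at the reactant end of the path; each number in a solvent rests on single points at the gas-phase geometries and is set against the gas phase; 0.5 kcal/mol or less counts as about the same. The calculation gives this ring opening a barrier of 32.9 kcal/mol in the gas phase. For acetonitrile, the conductor-like model raises the barrier by 1.2 kcal/mol; SMD raises it by 1.5 kcal/mol. For toluene, the conductor-like model raises the barrier by 0.7 kcal/mol; SMD raises it by 1.0 kcal/mol. Between the two solvents in the conductor-like model the barrier differs by 0.5 kcal/mol, which counts as about the same. Charges are IAO charges. The labelled atoms are the four ring carbons as drawn, C2, C3, C6 and C7: C2-C7 breaks, C2-C6 and C3-C7 rise to double bonds, and C6-C3 drops to a single bond. At the transition state the labelled atoms bear about as much charge, signs aside, as at the reactant end of the path. Take 100 steps computed alike whose labelled atoms bear about as much charge, signs aside, at the transition state: acetonitrile in the conductor-like model lowers the barrier in 51 of them, leaves it about the same in 33 and raises it in 16; this step is among the 16 with the higher barrier; in SMD acetonitrile raises this step's barrier.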